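In `[H]/N=[C:7]([C:1](N)=O)\[C:9](N)=[CH:4]/C>>C[CH:4]([C:1](N)=O)[C:9](N)=[C:7]=N`, the carbonyl carbon C1 of a primary amide group sits on C7, which also bears an imine nitrogen, and the neighbouring C9 bears an amino group and is double-bonded to C4, the carbon that carries a methyl group and one hydrogen. The class of this step gathers steps that start from one molecule, drawn from two public data sets and recomputed at one level, in each of which, as here, a carbon-carbon bond forms, a carbon-carbon bond breaks, a carbon-carbon single bond becomes a double bond and a carbon-carbon double bond becomes a single bond. In the steps of one class the same bonds change and the same ones share an atom; the members have at most 10 non-hydrogen atoms.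

The reactant is an open chain that runs from C1 through C7 and C9 to C4 and ends at the methyl carbon. Its imine double bond at C7 and its double bond C9-C4 lie on either side of the single bond C7-C9. The amide group changes its point of attachment from one end of the three-carbon unit C7, C9, C4 to the other. The bond C1-C7 breaks and the new bond C1-C4 forms in the same step. C7-C9 rises to a double bond, and C9-C4 drops to a single bond. At the saddle point the reacting atoms C1, C7, C9 and C4 form a ring of four atoms. New in the product `C[CH:4]([C:1](N)=O)[C:9](N)=[C:7]=N` is a ketenimine unit, in which C7 bears two double bonds, to C9 and to the nitrogen; C4 is now a saturated carbon bearing the amide group, the methyl group, a hydrogen and C9.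

In this class one molecule passes through the saddle point; its barriers here are measured from the minimum at the reactant end of the path, at B3LYP-D3(BJ)/def2-SVP, gas phase, on that level's own geometries and harmonic frequencies. The zero-point energy is the vibrational energy left at absolute zero; the saddle point's share less the starting point's is added to the electronic barrier. For this step the calculation gives 85.8 kcal/mol in electronic energy and 83.0 kcal/mol with zero-point energy: its correction is -2.8 kcal/mol. 812 steps of the class are counted: their median correction is -2.6 kcal/mol, and four of five run from -3.5 kcal/mol to -1.4 kcal/mol; this step's correction lies inside that range. A margin of 1.2 kcal/mol around the electronic barrier less 2.6 kcal/mol took in at least four in five of these steps: keep it for a further step. For this step the median correction gives 83.2 kcal/mol, the computed barrier 83.0 kcal/mol: a gap of 0.2 kcal/mol, inside the margin.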